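How high is the barrier of this step, and how far does the number differ from one level of theory to another?

Let us start from the drawing: `C[C:4]#[N+:9][CH2-:3].C/[CH:6]=[CH:1]\C1CCC1>>C[C:4]1=[N:9][CH2:3][C@H:6](C)[C@@H:1]1C1CCC1`. In the molecule on the left, C4 carries a methyl group and is joined to N9, which bears the formal positive charge. N9 is joined in turn to the methylene end C3, which bears the formal negative charge. In the partner, C6 carries a methyl group and C1 carries a cyclobutyl group. On the right, C4 is bonded to C1 and C3 to C6, so a five-membered ring closes. Two bonds form, C4-C1 and C3-C6, while C1-C6 drops to a single bond and C4-N9 drops from a triple to a double bond.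

The step drawn here, read from left to right, is a 1,3-dipolar cycloaddition of a nitrile ylide to an alkene.

The saddle point and the minima on both sides were optimised at B3LYP-D3(BJ)/def2-SVP, and each further level below is a single point on those structures. Two questions are open. How high is the barrier at the level of the optimisation, and what number does each of the other levels give?

Here the level is B3LYP-D3(BJ)/def2-SVP in the gas phase, energies are told in electronic energy and a barrier is measured from the separated molecules, save where something else is named. The calculation finds a barrier of 4.8 kcal/mol in electronic energy above the separated molecules at B3LYP-D3(BJ)/def2-SVP in the gas phase. The full step comes to a reaction energy of -70.5 kcal/mol in electronic energy between the separate, relaxed molecules of the two sides at B3LYP-D3(BJ)/def2-SVP in the gas phase.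

Take the two levels that share a basis set, one after the other. What does B3LYP/6-31G(d) make of the step? This single point yields a barrier of 12.1 kcal/mol in electronic energy above the separated molecules at B3LYP/6-31G(d)//B3LYP-D3(BJ)/def2-SVP in the gas phase. For the full step it yields a reaction energy of -64.4 kcal/mol in electronic energy between the separate, relaxed molecules of the two sides at B3LYP/6-31G(d)//B3LYP-D3(BJ)/def2-SVP in the gas phase. Going from B3LYP-D3(BJ)/def2-SVP to B3LYP/6-31G(d)//B3LYP-D3(BJ)/def2-SVP, in electronic energy in the gas phase, raises the barrier, counted from the separated molecules, by 7.3 kcal/mol.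

And B3LYP-D3(BJ)/6-31G(d)? Here we meet a barrier of 3.6 kcal/mol in electronic energy above the separated molecules at B3LYP-D3(BJ)/6-31G(d)//B3LYP-D3(BJ)/def2-SVP in the gas phase. Beside it stands a reaction energy of -73.8 kcal/mol in electronic energy between the separate, relaxed molecules of the two sides at B3LYP-D3(BJ)/6-31G(d)//B3LYP-D3(BJ)/def2-SVP in the gas phase. Going from B3LYP-D3(BJ)/def2-SVP to B3LYP-D3(BJ)/6-31G(d)//B3LYP-D3(BJ)/def2-SVP, in electronic energy in the gas phase, lowers the barrier, counted from the separated molecules, by 1.2 kcal/mol.

Three other functionals remain, each with its own level name. What comes out of M06-2X/6-311+G(d,p)? The computed answer is a barrier of 6.5 kcal/mol in electronic energy above the separated molecules at M06-2X/6-311+G(d,p)//B3LYP-D3(BJ)/def2-SVP in the gas phase. The full step has a reaction energy of -76.8 kcal/mol in electronic energy between the separate, relaxed molecules of the two sides at M06-2X/6-311+G(d,p)//B3LYP-D3(BJ)/def2-SVP in the gas phase. Going from B3LYP-D3(BJ)/def2-SVP to M06-2X/6-311+G(d,p)//B3LYP-D3(BJ)/def2-SVP, in electronic energy in the gas phase, raises the barrier, counted from the separated molecules, by 1.7 kcal/mol.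

Now PBE0-D3(BJ)/def2-TZVP, on the same structures again. The saddle point carries a barrier of 5.6 kcal/mol in electronic energy above the separated molecules at PBE0-D3(BJ)/def2-TZVP//B3LYP-D3(BJ)/def2-SVP in the gas phase. The two sides are separated by a reaction energy of -76.8 kcal/mol in electronic energy between the separate, relaxed molecules of the two sides at PBE0-D3(BJ)/def2-TZVP//B3LYP-D3(BJ)/def2-SVP in the gas phase. Going from B3LYP-D3(BJ)/def2-SVP to PBE0-D3(BJ)/def2-TZVP//B3LYP-D3(BJ)/def2-SVP, in electronic energy in the gas phase, moves the barrier, counted from the separated molecules, by 0.8 kcal/mol: the two values count as about the same.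

Last, the calculation returns a barrier of 8.6 kcal/mol in electronic energy above the separated molecules at ωB97X-D/def2-TZVP//B3LYP-D3(BJ)/def2-SVP in the gas phase. With it comes a reaction energy of -76.2 kcal/mol in electronic energy between the separate, relaxed molecules of the two sides at ωB97X-D/def2-TZVP//B3LYP-D3(BJ)/def2-SVP in the gas phase. Going from B3LYP-D3(BJ)/def2-SVP to ωB97X-D/def2-TZVP//B3LYP-D3(BJ)/def2-SVP, in electronic energy in the gas phase, raises the barrier, counted from the separated molecules, by 3.8 kcal/mol.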